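The structure is `c1(-c2cc(ccc2)F)nn[c:6]([N:5]([CH2:7]CC)[C:2](=[O:1])[c:4]2ccc(c[cH:3]2)Cl)s1`. At one end lies a fluorophenyl ring, bonded to a thiadiazole ring whose far carbon, C6, is bonded to N5. N5 also carries a propyl chain through C7 and the carbonyl carbon C2, which holds O1 and, through C4, a chlorophenyl ring. The moving part is the bond C2-N5. The motion is a rotation about the bond from carbon to nitrogen of an N-aryl amide. The atoms to follow are O1 on C2, and C6 and C7 on N5. The geometries and energies were produced by the neural network potential OrbMol v2.

The forecaster reasoned that the electron-poor thiadiazole ring competed for the lone pair of N5 and that the benzoyl ring added crowding, and judged that both effects put the barrier well below the usual value for a tertiary amide. At the start, the forecaster placed C6 on the side of O1, with the ring lying almost in the amide plane, gaining conjugation and a contact between ring sulfur and O1, while the propyl chain sat beside the chlorophenyl ring. In the end form, the forecaster reasoned, the heteroaryl ring faced the chlorophenyl ring and had to twist or stack against it, and the sulfur contact was lost. Ordinary aryl amides favoured that arrangement, the forecaster granted, but an electron-poor sulfur-bearing ring seemed to reverse the preference in the gas phase, and the end form was judged slightly higher. For the saddle, the forecaster pictured the lone pair of N5 perpendicular to the carbonyl system, with N5 somewhat pyramidal and donating to the heteroaryl ring. Giving up the sulfur contact was thought to add a little to the barrier, and C2-N5 was taken to reach a near-single length there.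

The calculation follows the rotation from the first minimum to the second minimum. Barriers start from the starting minimum, in gas-phase electronic energy, where nothing else is named. The computation gives an 11.8 kcal/mol barrier in electronic energy. The barrier comes from a single starting conformer. For the barrier in electronic energy the guess came to 14.0 kcal/mol, 2.2 kcal/mol too high. The same path also gives a barrier of 11.4 kcal/mol in free energy at 298 K, low modes after Grimme and 10.0 kcal/mol in electronic energy for the reverse step. The second minimum sits 1.8 kcal/mol above the first in electronic energy. The free energy of the step at 298 K comes to 1.4 kcal/mol. The guess for the end minus the start in electronic energy, 2.0 kcal/mol, ended up 0.2 kcal/mol too high. The side of O1 is held by C6 in the first minimum and by C7 in the second minimum. Two torsions about C2-N5 trace the turn. At the transition state the torsion O1-C2-N5-C7 comes to 79°; it is about -165° in the first minimum and about 10° in the second minimum. The dihedral angle O1-C2-N5-C6 passes from about 5° through -72° in the transition state to about -160°. At the transition state both groups on N5 lean toward O1, one on each face of the carbonyl plane. C2-N5 reads 1.45 Å in the transition state, against 1.38 Å in the first minimum and 1.39 Å in the second minimum. For the axis at the transition state the guess, 1.45 Å, equals what was computed. The sum of the three bond angles at N5 is 359° in the first minimum, about 355° at the transition state and 360° in the second minimum. Only one of the two ways over the top was computed. Attention then passes to the bond joining C2 to the chlorophenyl ring. C2-C4 passes from 1.50 Å in the first minimum to 1.48 Å in the transition state and to 1.50 Å in the second minimum. In the first minimum the twist about C2-C4 (zero when flat) is about 50°, at the transition state about 10°, in the second minimum about 40°. A turn about C2-C4 comes with the motion. N5-C6 turns as well on the way. The potential was trained to match ωB97M-V/def2-TZVPD.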